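`C[S@:8](=O)[O:7][CH2:9][C:6]#[C:2]c1cccc(C#N)c1`

Notes to self, one saddle point at three levels.

Start with what is drawn. C2 is an alkyne carbon, and it carries a benzene ring with a cyano group on it. Its triple-bond partner C6 is joined to the methylene carbon C9. C9 holds O7, and O7 holds the sulfur S8. S8 carries a methyl group and a second oxygen, doubly bonded. So the chain of reacting atoms runs C2, C6, C9, O7, S8, with the aryl group on one end and the methyl group on the other.

The reaction as drawn: `C[S@:8](=O)[O:7][CH2:9][C:6]#[C:2]c1cccc(C#N)c1>>C[S@:8](=O)(=[O:7])[C:2](c1cccc(C#N)c1)=[C:6]=[CH2:9]`

Compare right with left. The C2-S8 bond is new, and the C9-O7 bond is lost. O7 stays on S8, and O7-S8 rises to a double bond. C6-C9 also rises to a double bond. C2-C6 is triple on the left and double on the right. C2, C6 and C9 end up as an allene, with the sulfur on C2 and two doubly bonded oxygens on the sulfur.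

The step drawn here, read from left to right, is a [2,3] rearrangement of a propargyl sulfinate to an allenyl sulfone.

At the saddle point the reacting atoms form a ring of five atoms. That saddle point and the minima on both sides were optimised at B3LYP-D3(BJ)/def2-SVP in the gas phase. The other two levels are single points on those structures.

Open questions. What does going to each of the other levels do to the barrier? How high is the barrier at each level? And what is the reaction energy at each?

Convention for these notes: what follows is electronic energy at B3LYP-D3(BJ)/def2-SVP in the gas phase wherever nothing else is named, with each barrier counted from the reactant at its lowest located minimum.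

Shifts come first, one level at a time. For the first single point, in electronic energy in the gas phase, the change from B3LYP-D3(BJ)/def2-SVP to B3LYP/6-31G(d)//B3LYP-D3(BJ)/def2-SVP raises the barrier, counted from the reactant at its lowest located minimum, by 1.5 kcal/mol. For the second single point, in electronic energy in the gas phase, the change from B3LYP-D3(BJ)/def2-SVP to ωB97X-D/6-311+G(d,p)//B3LYP-D3(BJ)/def2-SVP moves the barrier, counted from the reactant at its lowest located minimum, by 0.4 kcal/mol, which counts as about the same.

For the barriers themselves, one set of structures, the saddle point and the minima on both sides as optimised at B3LYP-D3(BJ)/def2-SVP, gives a barrier in electronic energy above the reactant at its lowest located minimum in the gas phase of 33.3 kcal/mol at B3LYP-D3(BJ)/def2-SVP, 34.8 kcal/mol at B3LYP/6-31G(d) and 33.7 kcal/mol at ωB97X-D/6-311+G(d,p).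

Now the energy between the two ends, the propargyl sulfinate and the allenyl sulfone `C=C=C(c1cccc(C#N)c1)S(C)(=O)=O`. The optimised structures give a 1.5 kcal/mol reaction energy in electronic energy between the reactant and the product, each at its lowest located minimum at B3LYP-D3(BJ)/def2-SVP in the gas phase. Next comes a 1.1 kcal/mol reaction energy in electronic energy between the reactant and the product, each at its lowest located minimum at B3LYP/6-31G(d)//B3LYP-D3(BJ)/def2-SVP in the gas phase. The third value is a -1.7 kcal/mol reaction energy in electronic energy between the reactant and the product, each at its lowest located minimum at ωB97X-D/6-311+G(d,p)//B3LYP-D3(BJ)/def2-SVP in the gas phase. Outside that comparison, ωB97M-V/def2-TZVP, which benchmarks usually find more accurate, gives this step a barrier of 27.7 kcal/mol and a reaction energy of -11.3 kcal/mol on the same geometries.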